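`[CH:1]#[N+:2][CH2-:9].C[Si](C)(C)CC[C:6]#[CH:8]`

Two bonds have to be made, C1-C8 and C9-C6, and neither can be taken on trust until the structures are on the table: `[CH:1]#[N+:2][CH2-:9].C[Si](C)(C)CC[C:6]#[CH:8]>>C[Si](C)(C)CC[C:6]1=[CH:8][CH:1]=[N:2][CH2:9]1`. As drawn, from left to right, this step is a 1,3-dipolar cycloaddition of a nitrile ylide to an alkyne.

Read the left side atom by atom. C1 is the terminal carbon, triply bonded to N2, which bears the formal positive charge. C9 is the methylene carbon on the other side of N2 and bears the formal negative charge. In the alkyne, C8 is the terminal carbon with its one hydrogen, and C6 carries the two-carbon chain that ends in the trimethylsilyl group. As for what has to be broken, the drawing marks no bond that goes entirely: C8-C6 and C1-N2 are each triple on the left and double on the right. The product holds a ring of five atoms. Read round the ring, its members are C6, C8, C1, N2 and C9.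

Before any number is believed, its terms need pinning down: unless something else is named, an energy here is an electronic energy at B3LYP-D3(BJ)/def2-SVP in the gas phase, and a barrier is counted from the complex of the two partners. In the same spirit, the charges are IAO charges and the bond orders are of Wiberg's kind, in the IAO basis.

Take the pairs that must meet, C1 with C8 and C9 with C6: how far apart do they stand, and at what energy? At 1% of the stretch of the path in which the bonds change the electronic energy at B3LYP-D3(BJ)/def2-SVP in the gas phase is 7.6 kcal/mol above the complex of the two partners, with C1-C8 at 2.71 Å (bond order 0.07), C9-C6 at 2.73 Å (0.06).

Where on the way does the transition state lie? The transition state lies at 26% of the stretch of the path in which the bonds change. How far have the bond changes come by then? Judged by how far the bond changes have come at the transition state, 20% on average (under 40% early, over 60% late), the transition state is early; the per cent of the stretch says where it lies on the way, which is another measure. And how high is that saddle point? The calculation gives a barrier of 11.8 kcal/mol in electronic energy above the complex of the two partners at B3LYP-D3(BJ)/def2-SVP in the gas phase. A sceptic asks for a second opinion, and it stands at a barrier of 13.4 kcal/mol in electronic energy above the complex of the two partners at ωB97M-V/def2-TZVP//B3LYP-D3(BJ)/def2-SVP in the gas phase.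

Do C1-C8 and C9-C6 change one after the other, or together? Along the path C9-C6 and C1-C8 change together. The path has a single stage. Taken one at a time, at what place on the path is each bond half changed? C1-C8 is half changed at 50% of the stretch of the path in which the bonds change, and C9-C6 is half changed at 47% of that stretch.

What of the far side of the stretch, with C1 against C8 and C9 against C6? At 98% of the stretch of the path in which the bonds change the electronic energy at B3LYP-D3(BJ)/def2-SVP in the gas phase is 72.8 kcal/mol below the complex of the two partners, with C1-C8 at 1.59 Å (bond order 1.04), C9-C6 at 1.63 Å (0.96). Caution: the point at 98% of that stretch is not the path's end: its energy stands 16.0 kcal/mol above the minimum at the product end of the path. The step carries a -88.8 kcal/mol reaction energy in electronic energy between the minima at the two ends of the path at B3LYP-D3(BJ)/def2-SVP in the gas phase.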